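In `Clc1ccc([N:1]=[N+:8]=[N-:7])cc1.CC(=O)N[C:4](C)=[CH2:3]>>CC(=O)N[C@@:4]1(C)[N:1](c2ccc(Cl)cc2)[N:8]=[N:7][CH2:3]1`, two bonds have to be made: N1-C4 and N7-C3. No bond is drawn as breaking. C4-C3 drops to a single bond, and N1-N8 drops to a single bond. N7-N8 is drawn double on both sides of the arrow. The step drawn here, read from left to right, is a 1,3-dipolar cycloaddition of an azide to an alkene.

The azide `[N-:7]=[N+:8]=[N:1]c1ccc(Cl)cc1` carries a chlorinated benzene ring on N1. N8 stands in the middle of the chain with a formal positive charge, and N7 stands at its end with a formal negative charge. The alkene `[CH2:3]=[C:4](C)NC(C)=O` has two different ends: C3 is a methylene end, while C4 carries a methyl group and the nitrogen of an acetylated amino group. In the product `CC(=O)N[C@:4]1(C)[CH2:3][N:7]=[N:8][N:1]1c1ccc(Cl)cc1`, N1 is bound to C4 and N7 to C3, and the atoms N1, N8, N7, C3 and C4 make up a five-membered ring. C4 now bears four different groups.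

The saddle point of this step and the minima on both sides of it were optimised at B3LYP-D3(BJ)/def2-SVP, and at the saddle point the reacting atoms form a ring of five atoms. Every other level in this discussion is a single point on those geometries, a fresh energy with no new optimisation. How high is the barrier at the geometry's own level? How far does the number differ at each of the other levels? And what does the reaction energy come to at each of them? What follows is electronic energy at B3LYP-D3(BJ)/def2-SVP in the gas phase, with each barrier counted from the complex of the two partners, wherever nothing else is named.

Take the basis set of the geometry's own level as the thing to vary: set against B3LYP-D3(BJ)/def2-SVP, B3LYP-D3(BJ)/def2-TZVP//B3LYP-D3(BJ)/def2-SVP raises the barrier, counted from the complex of the two partners, by 2.2 kcal/mol; both barriers are in electronic energy in the gas phase. The next level has that basis set and another functional: set against B3LYP-D3(BJ)/def2-SVP, M06-2X/def2-TZVP//B3LYP-D3(BJ)/def2-SVP raises the barrier, counted from the complex of the two partners, by 7.8 kcal/mol; both barriers are in electronic energy in the gas phase. The remaining level returns to the basis set of the optimisation, with a third functional: set against B3LYP-D3(BJ)/def2-SVP, PBE0-D3(BJ)/def2-SVP//B3LYP-D3(BJ)/def2-SVP lowers the barrier, counted from the complex of the two partners, by 1.1 kcal/mol; both barriers are in electronic energy in the gas phase.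

What remains is the barrier itself at each of these levels. The barrier in electronic energy above the complex of the two partners in the gas phase, always with the saddle point and the minima on both sides as optimised at B3LYP-D3(BJ)/def2-SVP, comes to 20.6 kcal/mol at B3LYP-D3(BJ)/def2-SVP, 22.8 kcal/mol at B3LYP-D3(BJ)/def2-TZVP, 28.4 kcal/mol at M06-2X/def2-TZVP and 19.5 kcal/mol at PBE0-D3(BJ)/def2-SVP.

Now the energy of the step as a whole, taken in the same order. The calculation arrives at a reaction energy of -14.5 kcal/mol in electronic energy between the minima at the two ends of the path at B3LYP-D3(BJ)/def2-SVP in the gas phase. Next stands a reaction energy of -9.9 kcal/mol in electronic energy between the minima at the two ends of the path at B3LYP-D3(BJ)/def2-TZVP//B3LYP-D3(BJ)/def2-SVP in the gas phase. The third entry is a reaction energy of -16.8 kcal/mol in electronic energy between the minima at the two ends of the path at M06-2X/def2-TZVP//B3LYP-D3(BJ)/def2-SVP in the gas phase. Closing the series comes a reaction energy of -23.0 kcal/mol in electronic energy between the minima at the two ends of the path at PBE0-D3(BJ)/def2-SVP//B3LYP-D3(BJ)/def2-SVP in the gas phase.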